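In `C[N+:6]([B-:5](F)(F)[CH2:2][C:9](c1ccoc1)=[CH2:3])=[CH2:1]>>C[N:6]([B:5](F)F)[CH2:1][CH2:3][C:9](c1ccoc1)=[CH2:2]`, the structure on the left has boron B5 bearing two fluorine atoms and the methylene carbon C2, with a formal negative charge, and it is bonded to N6, which has a formal positive charge. N6 also bears a methyl group and is double-bonded to the methylene carbon C1. C2 is attached to C9, which carries a furan ring, bonded through a ring carbon that is not next to the ring oxygen, and is double-bonded to the terminal methylene carbon C3. The step drawn here, read from left to right, is a transfer of the allyl group from boron to the imine carbon within the adduct of an allylborane with an imine, over a ring of six, giving an aminoborane. Between the two methylene ends, the new bond C3-C1 forms, and C2-B5 breaks. N6-C1 and C3-C9 each drop to a single bond, and C9-C2 rises to a double bond. The product has C1 bearing N6 and C3 bearing C9, with C2 as the terminal methylene carbon on C9, and its boron, neutral like N6, bears only N6 and the two fluorine atoms. Counted from the reactant at its lowest located minimum: electronic energies, gas phase, geometries from B3LYP-D3(BJ)/def2-SVP throughout. This step's numbers are for its boat transition state. This step's barrier reads 11.7 kcal/mol at B3LYP-D3(BJ)/def2-SVP and 12.9 kcal/mol at B3LYP-D3(BJ)/def2-TZVP, a move by +1.2 kcal/mol. Of its class 192 steps are computed alike: for them that move has a median of +1.4 kcal/mol, and eight of ten lie between +1.0 kcal/mol and +1.9 kcal/mol: this step lies inside that span. For a next step of this class computed alike, add the class's median to its barrier at B3LYP-D3(BJ)/def2-SVP and allow 0.5 kcal/mol either way for the barrier at B3LYP-D3(BJ)/def2-TZVP: it held in eight of ten or more of these steps. With no median added, this step's two barriers, 11.7 kcal/mol and 12.9 kcal/mol, are 1.2 kcal/mol apart; the sum with the median, 13.1 kcal/mol, is 0.2 kcal/mol off, within the allowance. The 192 steps counted include this step.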